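Let us start at the reactant end, with both molecules still intact on the board. On the left we have `c1ccc([N+:6](=[CH2:8])[O-:7])cc1`: a phenyl group on N6, a methylene end C8 drawn with a double bond to N6, and O7 carrying the formal negative charge while N6 carries the positive one. On the right we have `NC(=O)[CH:2]=[CH2:1]`, where the terminal methylene C1 is drawn with a double bond to C2, and C2 bears the primary amide group.

Now we draw the product, `NC(=O)[C@@H:2]1[O:7][N:6](c2ccccc2)[CH2:8][CH2:1]1`, and read off what has to happen. C8-C1 forms. O7-C2 forms. C8-N6 drops to a single bond, and C1-C2 drops to a single bond as well. In the product O7, N6, C8, C1 and C2 make up a five-membered ring, with the amide group on the carbon next to oxygen and the phenyl group still on nitrogen. At the saddle point the reacting atoms form a ring of five atoms, and the arrangement we are following is the exo one, with the amide carbonyl group s-cis to the C1-C2 double bond.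

So what do we want to know? Where along the path does the transition state lie? How high is it? How long are the two new bonds at either end of the stretch? Does the path pause anywhere between the two ends?

We need two conventions on the board. For the energies, what follows is electronic energy at B3LYP-D3(BJ)/def2-SVP in the gas phase wherever nothing else is named, with each barrier counted from the complex of the two partners. For the bonds, by bond order is meant the Wiberg bond order in the IAO basis.

We walk in from the reactant side and look at the two gaps, carbon to carbon and oxygen to carbon. In the calculation, 3% into the stretch of the path in which the bonds change, the electronic energy at B3LYP-D3(BJ)/def2-SVP in the gas phase stands at 2.7 kcal/mol above the complex of the two partners; C8-C1 is 2.65 Å long (bond order 0.09), O7-C2 is 2.58 Å long (0.07).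

Next we look for the top. The transition state comes at 40% of the stretch of the path in which the bonds change. On its character, judged by how far the bond changes have come, the transition state is early. The height of that top comes out as a barrier of 7.7 kcal/mol in electronic energy above the complex of the two partners at B3LYP-D3(BJ)/def2-SVP in the gas phase. On the same geometries, the second treatment yields a barrier of 11.5 kcal/mol in electronic energy above the complex of the two partners at ωB97M-V/def2-TZVP//B3LYP-D3(BJ)/def2-SVP in the gas phase.

How far along the stretch does each new bond reach its midpoint? For the carbon-carbon contact, C8-C1 is half changed at 45% of the stretch of the path in which the bonds change. For the oxygen-carbon contact, O7-C2 is half changed at 63% of that stretch.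

Is there a resting place anywhere between the two ends? As computed, the path has a single stage.

That leaves the product end, where we look again at the same two distances, now as ring bonds, and at where the energy stands. Here 99% into the stretch of the path in which the bonds change, the electronic energy at B3LYP-D3(BJ)/def2-SVP in the gas phase stands at 21.6 kcal/mol below the complex of the two partners; C8-C1 is 1.55 Å long (bond order 0.97), O7-C2 is 1.59 Å long (0.85).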